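Question: across `[Cl:7][C:3][Cl:2].FC(F)(F)[C:1]#[C:6]C1OCCO1>>FC(F)(F)[C:1]1=[C:6](C2OCCO2)[C@@:3]1([Cl:7])[Cl:2]`, which bonds between the labelled atoms are made, which are lost, and what does each molecule bring to them?

The step drawn here, read from left to right, is an addition of a singlet carbene to an alkyne (a cyclopropene forms).

C3-C1 and C3-C6 are the two bonds to be made, and every pair of atoms bonded on the left side is still bonded on the right side. On the left, dichlorocarbene `[Cl:7][C:3][Cl:2]` has a neutral carbon with two bonds, C3, which bears the chlorine atoms Cl7 and Cl2. The other molecule is the alkyne `FC(F)(F)[C:1]#[C:6]C1OCCO1`, with a triple bond between C1 and C6. C1 carries the trifluoromethyl group. C6 carries a dioxolane ring, attached through the ring carbon that stands between the two oxygen atoms. That dioxolane is a five-membered ring of three carbons and two oxygens. On the right, the single molecule `FC(F)(F)[C:1]1=[C:6](C2OCCO2)[C:3]1([Cl:7])[Cl:2]` has C3 bonded to both former alkyne carbons, which gives C3 four bonds. C1-C6 is a double bond on this side, one of the three bond pairs of the left side being gone. The new ring is three-membered: a cyclopropene, with its double bond inside the ring and a saturated carbon as its third corner.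

A reaction energy here is the product side's energy less the reactant side's, taken between the separate, relaxed molecules of the two sides; throughout this class two molecules become one; a single level serves throughout, B3LYP-D3(BJ)/def2-SVP in the gas phase, for geometries and harmonic frequencies too; each species counts as an ideal gas at 1 atm, 298.15 K. In electronic energy the reaction energy is -73.1 kcal/mol, in free energy -56.3 kcal/mol: this step's correction comes to +16.8 kcal/mol. By itself the entropy term is +14.0 kcal/mol: of two molecules' translation and rotation only one molecule's is left in the product; the rest of the correction, +2.8 kcal/mol, is zero-point energy and thermal enthalpy. For the 22,021 computed steps of whatever class in which two molecules become one, the largest with 28 non-hydrogen atoms, the correction has a median of +18.1 kcal/mol, and four in five lie between +16.1 kcal/mol and +19.7 kcal/mol; for a step whose class is not counted, that gives: electronic reaction energy plus 18.1 kcal/mol, margin 2.0 kcal/mol. That count is mostly of cycloadditions, though, and a whole class of any kind can lie outside its margin, often at about 15 kcal/mol. Narrowed to this class (239 counted steps) the median correction is +16.0 kcal/mol and four in five fall between +15.2 kcal/mol and +16.9 kcal/mol; this step's own correction lies inside that range. On a further step of the class the estimate of the reaction energy in free energy is its electronic reaction energy plus 16.0 kcal/mol, give or take 0.9 kcal/mol, that range's farthest reach from its median; what the margin covers is the correction's spread, not the error of a reaction energy. For this step the count of molecules alone leads to -55.0 kcal/mol, the calculation to -56.3 kcal/mol: a gap of 1.3 kcal/mol, inside the count's margin of 2.0 kcal/mol. With the class's median instead, -73.1 kcal/mol plus 16.0 kcal/mol makes -57.1 kcal/mol, 0.8 kcal/mol away from the computed -56.3 kcal/mol, inside the class's margin of 0.9 kcal/mol; here the class's rule comes nearer.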